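`[H]/N=[C:7](/N)[CH2:8][C:5]1(N)C[NH:2]1`

Amino groups sit on C5 and C7, and C7 also carries a doubly bound imine nitrogen, in the step `[H]/N=[C:7](/N)[CH2:8][C:5]1(N)C[NH:2]1>>[H]/N=[C:7](/N)[NH:2]C[C:5](N)=[CH2:8]`. A carbon-nitrogen bond forms, a carbon-carbon bond breaks, a carbon-nitrogen bond breaks and a carbon-carbon single bond becomes a double bond: this step and the other members of its class, steps that start from one molecule, taken from two public data sets and computed anew, share this pattern of bonds. The sorting looks at the changing bonds and at which of them share an atom, at nothing beyond in the molecule; the members hold up to 10 non-hydrogen atoms.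

What is the reactant? It is one neutral molecule with a three-membered ring made of C5, N2 and a methylene carbon. The ring nitrogen N2 bears one hydrogen. C5 carries no hydrogen, and the open methylene C8 links it to C7.

Which bonds change? The new bond N2-C7 forms. C7-C8 breaks, so C7 loses its only carbon neighbour. N2-C5 breaks, so the three-membered ring opens. C5-C8 rises to a double bond. At the saddle point, N2, C5, C8 and C7 form a ring of four atoms.

What is new in the product? It is an open-chain isomer of the reactant, also neutral. C7 now bears three nitrogen atoms, N2 among them. N2 now links C7 to the carbon of the former ring methylene. C5 now holds a double bond to C8, which has become a terminal methylene.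

Counted from the minimum at the reactant end of the path: electronic energies, gas phase, geometries from B3LYP-D3(BJ)/def2-SVP throughout.

+3.4 kcal/mol: by so much this step's barrier moves from B3LYP-D3(BJ)/def2-SVP, 58.9 kcal/mol, to ωB97M-V/def2-TZVP, 62.3 kcal/mol. That move has a median of +3.8 kcal/mol in its class (419 steps computed alike) and runs from +0.7 kcal/mol to +7.7 kcal/mol in eight of ten: this step lies inside that span. Here the allowance outweighs the class's median move, +3.8 kcal/mol; take the barrier at B3LYP-D3(BJ)/def2-SVP of a next step computed alike and add the median of its class; the barrier at ωB97M-V/def2-TZVP should lie within 3.9 kcal/mol of that: eight of ten or more of the counted steps lay inside. Taken as it is, this step's barrier at B3LYP-D3(BJ)/def2-SVP misses the one at ωB97M-V/def2-TZVP by 3.4 kcal/mol; adding the median gives 62.7 kcal/mol and leaves 0.4 kcal/mol: within the allowance. This step belongs to the 419 steps counted.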